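We start with what the drawing gives us. In `CCO[C:7]1=[CH:9]CCCC1` the ethoxy group sits on C7, C9 next to it carries one hydrogen, and both alkene carbons belong to a six-membered ring. In `[CH:4]#[N+:2][NH-:3]` the end carbon C4 carries one hydrogen, N2 in the middle bears the formal plus charge, and N3 at the other end bears one hydrogen and the formal minus charge. We write the step out in full: `[CH:4]#[N+:2][NH-:3].CCO[C:7]1=[CH:9]CCCC1>>CCO[C@@:7]12CCCC[C@@H:9]1[CH:4]=[N:2][NH:3]2`.

The step drawn here, read from left to right, is a 1,3-dipolar cycloaddition of a nitrile imine to an alkene.

Reading the drawing, two bonds form, C4-C9 and N3-C7. The C9-C7 double bond drops to a single bond, the C4-N2 triple bond drops to a double bond, and a ring of five atoms closes.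

What can we say about the height of the climb from these structures alone? The forecaster reasoned that this small dipole would pair well with an alkene made electron-rich by the ethoxy group. It reasoned that C7 must become quaternary and the six-membered ring must pucker, so some distortion cost would be paid. And the energy released? The forecaster argued that two pi bonds would be traded for two new sigma bonds, so the step should be strongly downhill. It thought that the new quaternary center and the fused ring should take back some of that release.

Before any energy goes on the board, we fix our terms: unless the sentence names something else, read every energy as electronic energy at ωB97M-V/def2-TZVP on geometries from B3LYP-D3(BJ)/def2-SVP in the gas phase and every barrier as measured from the separated molecules. How high is the saddle point? The calculation places it at a 12.9 kcal/mol barrier at ωB97M-V/def2-TZVP//B3LYP-D3(BJ)/def2-SVP in the gas phase, in electronic energy, above the separated molecules.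

The blind forecast of 11.0 kcal/mol for the barrier in electronic energy above the separated molecules at ωB97M-V/def2-TZVP//B3LYP-D3(BJ)/def2-SVP in the gas phase was 1.9 kcal/mol too low, which counts as a hit.

We now walk through the kinds of energy for this same saddle point. With zero-point energy included, we have a 14.5 kcal/mol barrier at ωB97M-V/def2-TZVP//B3LYP-D3(BJ)/def2-SVP in the gas phase, in electronic energy with zero-point energy, above the separated molecules. Enthalpy comes next, with a 13.8 kcal/mol barrier at ωB97M-V/def2-TZVP//B3LYP-D3(BJ)/def2-SVP in the gas phase, in enthalpy, above the separated molecules. Then we reach free energy, where the harmonic treatment gives a 26.4 kcal/mol barrier at ωB97M-V/def2-TZVP//B3LYP-D3(BJ)/def2-SVP in the gas phase, in free energy (harmonic, 1 atm), above the separated molecules. Treating the low modes after Grimme gives a 26.8 kcal/mol barrier at ωB97M-V/def2-TZVP//B3LYP-D3(BJ)/def2-SVP in the gas phase, in free energy (low modes after Grimme, 1 atm), above the separated molecules.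

A standard state names the reference concentration at which every dissolved species is taken to stand, a fixed number of moles per litre in place of a fixed gas pressure. On that footing, the harmonic treatment shows a 24.5 kcal/mol barrier at ωB97M-V/def2-TZVP//B3LYP-D3(BJ)/def2-SVP in the gas phase, in free energy (harmonic, 1 M), above the separated molecules. The low-mode treatment shows a 24.9 kcal/mol barrier at ωB97M-V/def2-TZVP//B3LYP-D3(BJ)/def2-SVP in the gas phase, in free energy (low modes after Grimme, 1 M), above the separated molecules.

Now we turn to where the step leads. The path ends at a reaction energy of -63.2 kcal/mol at ωB97M-V/def2-TZVP//B3LYP-D3(BJ)/def2-SVP in the gas phase, in electronic energy, between the minima at the two ends of the path. We also have a reaction energy of -56.1 kcal/mol at B3LYP-D3(BJ)/def2-SVP in the gas phase, in electronic energy, between the minima at the two ends of the path. The calculation adds a reaction energy of -68.0 kcal/mol at ωB97M-V/def2-TZVP//B3LYP-D3(BJ)/def2-SVP in the gas phase, in electronic energy, between the separate, relaxed molecules of the two sides.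

The blind forecast of -52.0 kcal/mol for the reaction energy in electronic energy between the separate, relaxed molecules of the two sides at ωB97M-V/def2-TZVP//B3LYP-D3(BJ)/def2-SVP in the gas phase was 16.0 kcal/mol too high.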